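What do the drawn structures commit us to, before any energy enters? Start with the reaction itself: `C[C:9](=[CH2:4])[C-:5](c1ccccc1Cl)[N+:7](C)=[CH2:2]>>C[C:9]1=[C:5](c2ccccc2Cl)[N:7](C)[CH2:2][CH2:4]1`. C5 carries a chlorophenyl ring and the formal negative charge, and it stands between C9 and N7. N7 carries a methyl group and the formal positive charge, and it is double-bonded to the methylene end C2. C9 carries a methyl group and is double-bonded to the other methylene end, C4. Both ends of the new bond are therefore methylene carbons, and every substituent stands on C5, C9 or N7. The bond that forms is C2-C4. C5-C9 rises to a double bond, while N7-C2 and C9-C4 each drop to a single bond. The product holds a five-membered ring.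

The step drawn here, read from left to right, is a 1,5-electrocyclisation of a C-vinyl azomethine ylide.

The drawing gives no height for the barrier, so two things remain to be asked. What is the barrier at the level where the structures were found, and what number does each other level give? The saddle point and the minima on both sides were optimised at B3LYP-D3(BJ)/def2-SVP, and every other level is a single point on those same structures. The level is B3LYP-D3(BJ)/def2-SVP in the gas phase, the energies are given in electronic energy and a barrier is counted from the reactant at its lowest located minimum, unless something else is named.

The calculation finds a 10.9 kcal/mol barrier at B3LYP-D3(BJ)/def2-SVP in the gas phase, in electronic energy, above the reactant at its lowest located minimum. Beside it stands a -42.2 kcal/mol reaction energy at B3LYP-D3(BJ)/def2-SVP in the gas phase, in electronic energy, between the reactant and the product, each at its lowest located minimum.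

What part does the dispersion term play? With that term removed, the same structures carry a 10.9 kcal/mol barrier at B3LYP/def2-SVP//B3LYP-D3(BJ)/def2-SVP in the gas phase, in electronic energy, above the reactant at its lowest located minimum. At B3LYP-D3(BJ)/def2-SVP, in electronic energy, the D3(BJ) dispersion term moves the barrier, counted from the reactant at its lowest located minimum, by 0.0 kcal/mol: the two values count as about the same. The reaction energy on that footing is a -43.5 kcal/mol reaction energy at B3LYP/def2-SVP//B3LYP-D3(BJ)/def2-SVP in the gas phase, in electronic energy, between the reactant and the product, each at its lowest located minimum.

What does M06-2X/6-31G(d) make of these structures? Its answer is an 11.7 kcal/mol barrier at M06-2X/6-31G(d)//B3LYP-D3(BJ)/def2-SVP in the gas phase, in electronic energy, above the reactant at its lowest located minimum, paired with a -49.1 kcal/mol reaction energy at M06-2X/6-31G(d)//B3LYP-D3(BJ)/def2-SVP in the gas phase, in electronic energy, between the reactant and the product, each at its lowest located minimum. From B3LYP-D3(BJ)/def2-SVP to M06-2X/6-31G(d)//B3LYP-D3(BJ)/def2-SVP the barrier, counted from the reactant at its lowest located minimum, moves by 0.8 kcal/mol: the two values count as about the same; both barriers are in electronic energy in the gas phase.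

Now only the basis set is exchanged, and the question is what M06-2X/def2-TZVP returns. On the same geometries the calculation yields a 12.1 kcal/mol barrier at M06-2X/def2-TZVP//B3LYP-D3(BJ)/def2-SVP in the gas phase, in electronic energy, above the reactant at its lowest located minimum. Alongside comes a -45.1 kcal/mol reaction energy at M06-2X/def2-TZVP//B3LYP-D3(BJ)/def2-SVP in the gas phase, in electronic energy, between the reactant and the product, each at its lowest located minimum. From B3LYP-D3(BJ)/def2-SVP to M06-2X/def2-TZVP//B3LYP-D3(BJ)/def2-SVP the barrier, counted from the reactant at its lowest located minimum, rises by 1.2 kcal/mol; both barriers are in electronic energy in the gas phase.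

And what of PBE0-D3(BJ)/def2-TZVP? Here the structures carry a 10.8 kcal/mol barrier at PBE0-D3(BJ)/def2-TZVP//B3LYP-D3(BJ)/def2-SVP in the gas phase, in electronic energy, above the reactant at its lowest located minimum. With it goes a -46.2 kcal/mol reaction energy at PBE0-D3(BJ)/def2-TZVP//B3LYP-D3(BJ)/def2-SVP in the gas phase, in electronic energy, between the reactant and the product, each at its lowest located minimum. From B3LYP-D3(BJ)/def2-SVP to PBE0-D3(BJ)/def2-TZVP//B3LYP-D3(BJ)/def2-SVP the barrier, counted from the reactant at its lowest located minimum, moves by 0.1 kcal/mol: the two values count as about the same; both barriers are in electronic energy in the gas phase.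

One level remains to be checked, ωB97X-D/def2-SVP. The calculation there has a 9.9 kcal/mol barrier at ωB97X-D/def2-SVP//B3LYP-D3(BJ)/def2-SVP in the gas phase, in electronic energy, above the reactant at its lowest located minimum. The matching figure for the whole step is a -50.6 kcal/mol reaction energy at ωB97X-D/def2-SVP//B3LYP-D3(BJ)/def2-SVP in the gas phase, in electronic energy, between the reactant and the product, each at its lowest located minimum. From B3LYP-D3(BJ)/def2-SVP to ωB97X-D/def2-SVP//B3LYP-D3(BJ)/def2-SVP the barrier, counted from the reactant at its lowest located minimum, moves by 1.0 kcal/mol: the two values count as about the same; both barriers are in electronic energy in the gas phase.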